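`C=C/[CH:9]=[C:7](CC)\[CH:1]=[CH:3]/[CH3:6]>>C=C[CH2:9]/[C:7](CC)=[CH:1]\[CH:3]=[CH2:6]`

`C=C/[CH:9]=[C:7](c1cccc(Cl)c1)\[CH:1]=[CH:3]/[CH3:6]>>C=C[CH2:9]/[C:7](c1cccc(Cl)c1)=[CH:1]\[CH:3]=[CH2:6]`

The two reactions shown share their class: either one, taken from left to right as drawn, is a [1,5]-sigmatropic hydrogen shift.

The single change is on C7: the ethyl member carries an ethyl group there, and the 3-chlorophenyl member carries a 3-chlorophenyl group, bound through a ring carbon. On the left-hand side of each member stands an open chain with three carbon-carbon double bonds. A vinyl group stands on C9, C7-C9 and C3-C1 are double bonds, C1-C7 is a single bond between them, and the chain ends in C6, a methyl carbon that holds H6. On the right-hand side stands an isomer of this chain: C9 is a methylene carbon that holds the former H6 and links the vinyl group to C7, and C6 is a methylene end. In both members, H6-C9 forms and H6-C6 breaks. C6-C3 rises to a double bond, and C1-C7 rises to a double bond. C3-C1 drops to a single bond, and C7-C9 drops to a single bond. The changed group stands on C7 on each side, an atom whose bonds change. C7 is next to C9, the carbon that gains H6, and three bonds from C6, the carbon that holds H6 on the left-hand side.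

For both members the reaction energy is taken between the reactant and the product, each at its lowest located minimum, right-hand side less left-hand side; reaction energies are ranked with their signs, the more negative being the lower, and not ranked at 1.0 kcal/mol or less apart; neither the level nor the medium changes: each number is a reaction energy at B3LYP-D3(BJ)/def2-SVP in the gas phase; the structures of reactants and products were optimised once, at B3LYP-D3(BJ)/def2-SVP, and their harmonic frequencies come from that level too; in the zero-point-corrected energy each molecule's electronic energy is raised by the zero-point energy of its harmonic vibrations.

For the reaction energy in electronic energy the calculation returns 4.3 kcal/mol for the ethyl member and 5.8 kcal/mol for the 3-chlorophenyl member: the ethyl member is lower in reaction energy by 1.5 kcal/mol.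

Taken in the zero-point-corrected energy, the reaction energy is 4.4 kcal/mol in the ethyl member's case and 5.9 kcal/mol in the 3-chlorophenyl member's: a difference of 1.5 kcal/mol, and the ethyl member lies lower.

The difference, the 3-chlorophenyl member's reaction energy less the ethyl member's, is itself a reaction energy: that of a formal exchange, the 3-chlorophenyl member's reaction run forwards and the ethyl member's run backwards.

Between electronic energy and the zero-point-corrected energy the shifts in reaction energy are +0.1 kcal/mol for the ethyl member, +0.1 kcal/mol for the 3-chlorophenyl member: the difference stays at +1.5 kcal/mol, the same to the tenth.

From 105 reactions of this class 146 pairs were formed and counted: a reaction energy shifts by 0.2 kcal/mol in the median, a difference by 0.1 kcal/mol (sizes only); eight in ten differences change by 0.2 kcal/mol at most; 81 pairs can be ranked in electronic energy, and in the zero-point-corrected energy the ranking is unchanged in 74, reversed in none and lost, as too close, in 7; this pair is part of that count.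

Looking ahead to the next pair of this class, take the difference as it stands in electronic energy and use that value in the zero-point-corrected energy: eight pairs out of ten stay within 0.2 kcal/mol; in 74 of the 81 ranked pairs the lower member stays the same; one reaction energy alone shifts by 0.2 kcal/mol in the median, at least double the 0.1 kcal/mol of a difference; whether the harmonic treatment is right in itself, these counts do not say.

In this pair the difference is the same to the tenth at both settings, within the rule's 0.2 kcal/mol; the ethyl member stays the lower member, in electronic energy and in the zero-point-corrected energy.

How often such an estimate holds was counted on some computed cases of the class; for further cases it may hold less often.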